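Start with what sits on the reacting atoms. The azide `COC(=O)[N:8]=[N+:9]=[N-:1]` has a methoxycarbonyl group on N8, the nitrogen at one end of its chain of three, while N1 at the other end carries no group and N9 stands between them. The alkene `COC(=O)O[CH:4]=[CH2:2]` has two different ends as well: C4 bears the oxygen of a methyl carbonate group and one hydrogen, and C2 is a bare methylene end. Each molecule has a substituted end and an open end. That allows two pairings, and anyone planning this ring wants to know where the carbonate ends up.

One pairing puts the substituted carbon at the substituted nitrogen: N8-C4 forms and N1-C2 forms, as drawn in `COC(=O)[N:8]=[N+:9]=[N-:1].COC(=O)O[CH:4]=[CH2:2]>>COC(=O)O[C@@H:4]1[N:8](C(=O)OC)[N:9]=[N:1][CH2:2]1`. The other puts the substituted carbon at the terminal nitrogen: N8-C2 forms and N1-C4 forms, as drawn in `COC(=O)[N:8]=[N+:9]=[N-:1].COC(=O)O[CH:4]=[CH2:2]>>COC(=O)O[C@H:4]1[N:1]=[N:9][N:8](C(=O)OC)[CH2:2]1`. Either way, two new bonds close a five-membered ring of C4, C2, N1, N9 and N8. C4-C2 drops to a single bond, and N8-N9 drops to a single bond in the same step. The two ring products differ in what stands on N8: C4 with its carbonate in one, the methylene C2 in the other.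

The forecaster reasoned that the ester group would pull density out of the azide. It thought that the main flow would run from the filled orbital of the alkene into the empty orbital of the azide. The forecaster argued that the carbonate oxygen would put the largest donor lobe on C2 and leave C4 with partial positive character. It reasoned that the acceptor lobe should be largest on N1. The forecaster expected that large would meet large and join C2 to N1 and C4 to N8. It argued that the other pairing would set a small lobe against a large one and leave the positive character on C4 beside the nitrogen least able to carry it. The forecaster judged that the substituted carbon at substituted nitrogen path would have the lower barrier and that the gap would be clear.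

The level is ωB97M-V/def2-TZVP//B3LYP-D3(BJ)/def2-SVP in the gas phase, the energies are given in electronic energy and a barrier is counted from the separated molecules, unless something else is named. As to the two barriers, the blind forecast that the substituted carbon at substituted nitrogen path would have the lower barrier holds: the barrier in electronic energy above the separated molecules at ωB97M-V/def2-TZVP//B3LYP-D3(BJ)/def2-SVP in the gas phase on the substituted carbon at terminal nitrogen path, 23.3 kcal/mol, is higher than that on the substituted carbon at substituted nitrogen path, 20.0 kcal/mol. The blind forecast of 3.0 kcal/mol for the gap by which the substituted carbon at substituted nitrogen path would lie below the other, both barriers taken in electronic energy above the separated molecules at ωB97M-V/def2-TZVP//B3LYP-D3(BJ)/def2-SVP in the gas phase, came out 0.3 kcal/mol too small, which counts as a hit.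

Now to the saddle points themselves. At each one the reacting atoms form a ring of five atoms. By bond order is meant the Wiberg bond order in the IAO basis, at B3LYP-D3(BJ)/def2-SVP. Take the pairing N8-C4 and N1-C2: N8-C4 stands at 29% of its change in bond order at the transition state of the substituted carbon at substituted nitrogen path, while N1-C2 stands at 40% of its change in bond order. Turning to N8-C2 and N1-C4, N8-C2 stands at 36% of its change in bond order at the transition state of the substituted carbon at terminal nitrogen path, and N1-C4 stands at 35% of its change in bond order. N8-C2 and N1-C4 are about equally far along at the transition state of the substituted carbon at terminal nitrogen path.

With both saddle points described, the two barriers can be set side by side. The substituted carbon at substituted nitrogen path is favoured over the substituted carbon at terminal nitrogen path, of the paths computed. In numbers, the barrier in electronic energy above the separated molecules at ωB97M-V/def2-TZVP//B3LYP-D3(BJ)/def2-SVP in the gas phase of the substituted carbon at substituted nitrogen path lies 3.3 kcal/mol below that of the substituted carbon at terminal nitrogen path.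

What separates the two saddle points? The overall progress of the new bonds is the thing to compare at the start. The mean share of their change in bond order that the two forming bonds have made at the transition state of the substituted carbon at terminal nitrogen path, 35%, and that at the transition state of the substituted carbon at substituted nitrogen path, 34%, are about the same. Then comes the question of how evenly each pair of new bonds grows. The synchronicity at the transition state of the substituted carbon at substituted nitrogen path, 0.83, is smaller than that at the transition state of the substituted carbon at terminal nitrogen path, 0.99. As for where the saddle points sit along the way, the transition state is early in both paths.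

The two ring products can be compared as well. The reaction energy in electronic energy between the separate, relaxed molecules of the two sides at ωB97M-V/def2-TZVP//B3LYP-D3(BJ)/def2-SVP in the gas phase on the substituted carbon at terminal nitrogen path, -30.6 kcal/mol, is higher than that on the substituted carbon at substituted nitrogen path, -33.4 kcal/mol. A second pair of barriers stands beside the first: the barrier in electronic energy above the separated molecules at B3LYP-D3(BJ)/def2-SVP in the gas phase on the substituted carbon at terminal nitrogen path, 16.0 kcal/mol, is higher than that on the substituted carbon at substituted nitrogen path, 12.2 kcal/mol.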